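`O=C(C(F)(F)F)[C@@H:7]1[CH2:1][C@@H:10]2[CH:2]=[CH:6][C@H:11]1[CH:4]=[CH:9]2`

A: Start at C7. It bears the trifluoroacetyl group, whose carbonyl carbon sits on C7 and carries the trifluoromethyl group. Next to C7 stands C1, a methylene carbon.

B: And what lies beyond those two?

A: C7 is bonded to the bridgehead C11, and C1 to the bridgehead C10. Two further two-carbon bridges link those bridgeheads: C2 and C6 make one, C9 and C4 the other, and each of these bridges is a double bond as drawn.

B: Write out the whole step.

A: The step runs `O=C(C(F)(F)F)[C@@H:7]1[CH2:1][C@@H:10]2[CH:2]=[CH:6][C@H:11]1[CH:4]=[CH:9]2>>O=C(C(F)(F)F)[CH:7]=[CH2:1].[cH:10]1[cH:2][cH:6][cH:11][cH:4][cH:9]1`.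

B: What has to break?

A: Two bonds, C10-C1 and C11-C7. Both are single bonds, and they tie the bridge of C1 and C7 to the bridgeheads. C7-C1 rises to a double bond, and the carbonyl group of `C=CC(=O)C(F)(F)F` then stands directly on that double bond.

B: What becomes of the remaining six carbons?

A: C10, C2, C6, C11, C4 and C9 already make a six-membered ring as drawn, with C10 and C11 opposite each other. C2-C6 and C4-C9 are its double bonds, while C10-C2, C10-C9, C6-C11 and C11-C4 are drawn single. In `c1ccccc1` those same six carbons are the benzene ring.

B: Does a bond form between atoms that were apart?

A: None does. One molecule gives two, the reverse of a Diels-Alder addition, and every other change is one of bond order between atoms already bonded.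

B: Does the trifluoroacetyl group lose anything as drawn?

A: Its carbonyl carbon stays on C7, C7 keeps its one hydrogen, and C1 keeps both of its own.

B: How high is the barrier to all this?

A: Each number in a solvent rests on single points at the gas-phase geometries, in electronic energy at B3LYP-D3(BJ)/def2-SVP, and is set against the gas phase; the barrier is counted from the minimum at the reactant end of the path; up to 0.5 kcal/mol counts as about the same. The calculation finds a barrier of 18.2 kcal/mol in the gas phase.

B: The conductor-like model lowers the barrier by 2.0 kcal/mol in acetonitrile and lowers it by 1.1 kcal/mol in toluene.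

A: SMD lowers the barrier by 1.6 kcal/mol in acetonitrile and lowers it by 0.7 kcal/mol in toluene.

B: For each solvent the two continuum models, the conductor-like one and SMD, give barriers within 0.5 kcal/mol of each other.

A: By charge is meant the IAO charge. The labelled atoms are C1 and C7 of the departing bridge and the six ring carbons C10, C2, C6, C11, C4 and C9; the bonds C10-C1 and C11-C7 break, and C7-C1, C10-C2, C10-C9, C6-C11, C11-C4, C2-C6 and C4-C9 change order. The labelled atoms bear about as much charge, whatever its sign, at the transition state as at the reactant end of the path. Of every 100 steps computed alike whose labelled atoms bear about as much charge, signs aside, at the transition state, acetonitrile in the conductor-like model lowers the barrier in 48, leaves it about the same in 35 and raises it in 17: this step is one of the 48 with the lower barrier; in SMD acetonitrile lowers this step's barrier. On the same geometries the more reliable ωB97M-V/def2-TZVP gives this step a gas-phase barrier of 26.8 kcal/mol.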